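Start with the groups in `C[C:2](C)=[S+:9][O-:4].O=C/[CH:7]=[CH:8]/c1ccco1>>C[C:2]1(C)[S:9][O:4][C@H:7](C=O)[C@H:8]1c1ccco1`: C2 carries two methyl groups and is joined to S9, which carries O4, while C7 carries the aldehyde group and C8 carries the furan ring.

As drawn, from left to right, this step is a 1,3-dipolar cycloaddition of a sulfine (a thiocarbonyl oxide) to an alkene.

C2-C8 forms and O4-C7 forms, which closes a ring of five atoms: C2, S9, O4, C7 and C8. C2-S9 drops to a single bond, and so does C8-C7.

How hard should that be? The forecaster reasoned that the aldehyde group would lower the empty orbital of the alkene. It reasoned, probably mistakenly, that the two methyl groups would make C2 the nucleophilic end of the dipole (in a sulfine that end is usually the oxygen), and, on that premise, that this carbon's attachment to C8 would suit the polarisation of the alkene. Against this the forecaster expected the methyl groups on C2 and the furan ring on C8 to make the C2-C8 bond harder to form. It also thought the furan ring would have to give up part of its conjugation with the alkene. The forecaster judged these effects against each other to reach its barrier figure.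

For the overall energy, the forecaster reasoned that trading two pi bonds for two new single bonds should run downhill. It expected the weak sulfur-oxygen single bond in a small ring to take some of that back. It also expected the lost stabilisation of the sulfine and of the conjugated aldehyde to do the same.

Barriers are counted from the separated molecules; unless something else is named they are given in electronic energy, in the gas phase, at ωB97M-V/def2-TZVP//B3LYP-D3(BJ)/def2-SVP. On that footing the step has a 22.8 kcal/mol barrier in electronic energy above the separated molecules at ωB97M-V/def2-TZVP//B3LYP-D3(BJ)/def2-SVP in the gas phase. On the height of this climb, the blind forecast of 18.0 kcal/mol for the barrier in electronic energy above the separated molecules at ωB97M-V/def2-TZVP//B3LYP-D3(BJ)/def2-SVP in the gas phase lies 4.8 kcal/mol under the calculated value.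

That figure is only the first of several for the same saddle point. Zero-point energy is the vibrational energy a molecule keeps even at absolute zero. With that term included, the step shows a 24.1 kcal/mol barrier in electronic energy with zero-point energy above the separated molecules at ωB97M-V/def2-TZVP//B3LYP-D3(BJ)/def2-SVP in the gas phase. Enthalpy comes next, with a 23.4 kcal/mol barrier in enthalpy above the separated molecules at ωB97M-V/def2-TZVP//B3LYP-D3(BJ)/def2-SVP in the gas phase. The calculation then arrives at a 38.0 kcal/mol barrier in free energy (harmonic, 1 atm) above the separated molecules at ωB97M-V/def2-TZVP//B3LYP-D3(BJ)/def2-SVP in the gas phase. Treating the low modes after Grimme gives a 38.4 kcal/mol barrier in free energy (low modes after Grimme, 1 atm) above the separated molecules at ωB97M-V/def2-TZVP//B3LYP-D3(BJ)/def2-SVP in the gas phase. Changing the standard state brings a 36.1 kcal/mol barrier in free energy (harmonic, 1 M) above the separated molecules at ωB97M-V/def2-TZVP//B3LYP-D3(BJ)/def2-SVP in the gas phase. With the Grimme treatment, the same change brings a 36.5 kcal/mol barrier in free energy (low modes after Grimme, 1 M) above the separated molecules at ωB97M-V/def2-TZVP//B3LYP-D3(BJ)/def2-SVP in the gas phase.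

Now the starting point of the count. The two partners can sit together before they react. From there the step has a 27.5 kcal/mol barrier in electronic energy above the complex of the two partners at ωB97M-V/def2-TZVP//B3LYP-D3(BJ)/def2-SVP in the gas phase. The free-energy count from that complex comes out as a 29.9 kcal/mol barrier in free energy (low modes after Grimme, 1 atm) above the complex of the two partners at ωB97M-V/def2-TZVP//B3LYP-D3(BJ)/def2-SVP in the gas phase.

Where does the step lead? The path ends on a reaction energy in electronic energy between the minima at the two ends of the path at ωB97M-V/def2-TZVP//B3LYP-D3(BJ)/def2-SVP in the gas phase that comes to -18.7 kcal/mol. The geometry method shows a reaction energy in electronic energy between the minima at the two ends of the path at B3LYP-D3(BJ)/def2-SVP in the gas phase that comes to -18.4 kcal/mol. The calculation also reports a reaction energy in electronic energy between the separate, relaxed molecules of the two sides at ωB97M-V/def2-TZVP//B3LYP-D3(BJ)/def2-SVP in the gas phase that comes to -23.7 kcal/mol. The blind forecast of -24.0 kcal/mol for the reaction energy in electronic energy between the separate, relaxed molecules of the two sides at ωB97M-V/def2-TZVP//B3LYP-D3(BJ)/def2-SVP in the gas phase lies 0.3 kcal/mol under the calculated value and counts as a hit.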